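Question: how does the step `C[C:8](O)=[O:9].O[C:5]1([OH:1])N[CH2:7]1>>C[C:8](O)([OH:9])[CH2:7]N[C:5](O)=[O:1]` run along its path, where does its transition state lie, and how high is the barrier?

Start from the drawn structures. The first reactant, `C[C:8](=[O:9])O`, has a carbonyl carbon C8 that bears a methyl group, a hydroxyl group and the doubly bonded oxygen O9. The second reactant, `O[C:5]1([OH:1])[CH2:7]N1`, is a ring of three atoms made of C5, the methylene carbon C7 and a nitrogen. C5 carries two hydroxyl groups, and one of them is O1 with its hydrogen H1. In the product `C[C:8](O)([OH:9])[CH2:7]N[C:5](=[O:1])O` the small ring is gone. C7 is now attached to C8, the nitrogen still joins C7 to C5, and C5 has become the carbon of a carboxyl group on nitrogen. Four bonds are made or lost. C8-C7 forms and O9-H1 forms. C7-C5 breaks and O1-H1 breaks. As drawn, C5-O1 rises to a double bond and C8-O9 drops to a single bond. At the transition state the reacting atoms O1, C5, C7, C8, O9 and H1 make up a ring of six atoms.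

What would one expect from these structures alone? The forecaster reasoned that moving a proton between two oxygen atoms is cheap. It expected O9-H1 to change before C8-C7, with the carbon-carbon bond coming later on the same path. The forecaster pictured a path in two stages over one saddle point. The forecaster thought that breaking one carbon-carbon bond while making another should be costly, and it expected the protonated carbonyl group and the neighbouring nitrogen to temper that cost. The forecaster judged that the transition state would be central, since it expected the new carbon-carbon bond to be partly made and the ring bond partly cut there.

Now the path itself. Two conventions come in here: by bond order is meant the Wiberg bond order in the IAO basis, and what follows is electronic energy at B3LYP-D3(BJ)/def2-SVP in the gas phase wherever nothing else is named, with each barrier counted from the complex of the two partners.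

Look at the top of the profile, at where H1 stands between its two oxygen atoms and at how C7 stands between C5 and C8: at 30% of the stretch of the path in which the bonds change the electronic energy at B3LYP-D3(BJ)/def2-SVP in the gas phase is 43.6 kcal/mol above the complex of the two partners, with C8-C7 at 2.30 Å (bond order 0.32), O9-H1 at 1.10 Å (0.54), C7-C5 at 1.83 Å (0.47), O1-H1 at 1.31 Å (0.32). On the location of the saddle point, the blind forecast that the transition state would be central holds: judged by how far the bond changes have come, the transition state is central.

The height of this point is a barrier in electronic energy above the complex of the two partners at B3LYP-D3(BJ)/def2-SVP in the gas phase that comes to 43.6 kcal/mol. A single-point energy on the same geometry yields a barrier in electronic energy above the complex of the two partners at ωB97M-V/def2-TZVP//B3LYP-D3(BJ)/def2-SVP in the gas phase that comes to 47.1 kcal/mol. Set against these heights, the blind forecast of 31.0 kcal/mol for the barrier in electronic energy above the complex of the two partners at B3LYP-D3(BJ)/def2-SVP in the gas phase was 12.6 kcal/mol too low.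

Next comes the question of sequence among the four bonds. The calculation finds that along the path O9-H1 and C7-C5 change together. For the proton and the new carbon-carbon bond, the blind forecast that O9-H1 would change before C8-C7 along the path has the numbers leaning in its favour: at the transition state they put O9-H1 ahead, though not by enough on every measure for a firm call. The forecast that the path would run in two stages does not hold: the path runs in one stage.

Finally, go to the product end of the stretch and look at the same four distances, above all at the gap between C7 and C5 and at the new link from C7 to C8: at 99% of the stretch of the path in which the bonds change the electronic energy at B3LYP-D3(BJ)/def2-SVP in the gas phase is 5.3 kcal/mol above the complex of the two partners, with C8-C7 at 1.67 Å (bond order 0.90), O9-H1 at 0.97 Å (0.79), C7-C5 at 2.25 Å (0.04), O1-H1 at 1.76 Å (0.07).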